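Note to self, barrier bookkeeping for one step. In `CO[C:7]([CH:1]=[CH2:8])=[CH2:3].O=[N+]([O-])[C:4]1=[CH:5]CCC1>>CO[C:7]1=[CH:1][CH2:8][C@:4]2([N+](=O)[O-])CCC[C@@H:5]2[CH2:3]1` two bonds have to form, C8-C4 and C3-C5. C4-C5 drops to a single bond. C8-C1 drops to a single bond as well, and C7-C3 drops to a single bond too. C1-C7 rises to a double bond. Walking round the new ring gives C8, C1, C7, C3, C5, C4, and at the transition state the reacting atoms form a ring of six atoms. The methoxy group stays on C7, which now carries the new double bond. The nitro group stays on C4, which is now bonded to C8, C5, the nitrogen and a ring methylene carbon. The five-membered ring of `O=[N+]([O-])[C:4]1=[CH:5]CCC1` stays intact and shares C4-C5 with the new six-membered ring.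

As drawn, from left to right, this step is a Diels-Alder reaction. The ring that holds the reacting double bond sits under the diene's two inner atoms, and the group on that ring's reacting carbon points away from them.

So what do I write down when someone asks for the barrier of this step? How high is the saddle point over the two separated molecules, how does that height move from one kind of energy to the next, and what does the standard state do to it? And where does the step end up?

One saddle point can carry several numbers, all of them correct, so the convention goes on the page now. Unless the sentence names something else, read every energy as electronic energy at ωB97M-V/def2-TZVP on geometries from B3LYP-D3(BJ)/def2-SVP in the gas phase and every barrier as measured from the separated molecules.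

Bare electronic energy is the place to begin: the calculation assigns this saddle point a barrier that comes to 16.3 kcal/mol in electronic energy above the separated molecules at ωB97M-V/def2-TZVP//B3LYP-D3(BJ)/def2-SVP in the gas phase. Zero-point energy is the next thing to add. With it the step carries a barrier that comes to 18.1 kcal/mol in electronic energy with zero-point energy above the separated molecules at ωB97M-V/def2-TZVP//B3LYP-D3(BJ)/def2-SVP in the gas phase. Going from electronic energy to electronic energy with zero-point energy at B3LYP-D3(BJ)/def2-SVP in the gas phase raises the barrier, counted from the separated molecules, by 1.8 kcal/mol. Enthalpy comes next, and here the step has a barrier that comes to 17.3 kcal/mol in enthalpy above the separated molecules at ωB97M-V/def2-TZVP//B3LYP-D3(BJ)/def2-SVP in the gas phase.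

The activation quantity that goes into the exponent of the rate expression of transition state theory is the difference between the transition state and the separated molecules in their standard state.

It comes in four versions here. The plain harmonic version gives a barrier that comes to 32.0 kcal/mol in free energy (harmonic, 1 atm) above the separated molecules at ωB97M-V/def2-TZVP//B3LYP-D3(BJ)/def2-SVP in the gas phase. Going from electronic energy to free energy (harmonic, 1 atm) at B3LYP-D3(BJ)/def2-SVP in the gas phase raises the barrier, counted from the separated molecules, by 15.7 kcal/mol. With the low modes treated after Grimme, the saddle point carries a barrier that comes to 32.3 kcal/mol in free energy (low modes after Grimme, 1 atm) above the separated molecules at ωB97M-V/def2-TZVP//B3LYP-D3(BJ)/def2-SVP in the gas phase.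

Now the standard state. The harmonic treatment gives a barrier that comes to 30.1 kcal/mol in free energy (harmonic, 1 M) above the separated molecules at ωB97M-V/def2-TZVP//B3LYP-D3(BJ)/def2-SVP in the gas phase. The treatment after Grimme gives a barrier that comes to 30.4 kcal/mol in free energy (low modes after Grimme, 1 M) above the separated molecules at ωB97M-V/def2-TZVP//B3LYP-D3(BJ)/def2-SVP in the gas phase. Going from electronic energy to free energy (low modes after Grimme, 1 M) at B3LYP-D3(BJ)/def2-SVP in the gas phase raises the barrier, counted from the separated molecules, by 14.1 kcal/mol.

Last line of these notes: where the step leads. The step shows a reaction energy of -33.8 kcal/mol in electronic energy between the minima at the two ends of the path at B3LYP-D3(BJ)/def2-SVP in the gas phase. The calculation returns a reaction energy of -36.6 kcal/mol in electronic energy between the minima at the two ends of the path at ωB97M-V/def2-TZVP//B3LYP-D3(BJ)/def2-SVP in the gas phase.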